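`CC(C)C/[C:10](=[C:2](\C)[N-:9][N+:5]#[C:3]C)[CH3:7]`

The bond to make is H7-C3 and the bond to break is H7-C7, in the reaction `CC(C)C/[C:10](=[C:2](\C)[N-:9][N+:5]#[C:3]C)[CH3:7]>>CC(C)C[C:10](/[C:2](C)=[N:9]\[N:5]=[CH:3]\C)=[CH2:7]`. As drawn, from left to right, this step is a [1,6] shift of hydrogen from a methyl group, cis to the dipole on the far carbon of the vinyl group, to the nitrile carbon of an N-vinyl nitrile imine, giving an azine. This shift is one of two rival steps of this nitrile imine, and this calculation does not show it to beat the other, ring closure to a 4H-pyrazole. In the reactant, the dipole spans C3, N5 and N9. C3 is the nitrile carbon: it carries a methyl group and a triple bond to N5. N5 bears the formal positive charge and is bonded to N9, which bears the formal negative charge. N9 is bonded to C2, the near carbon of the vinyl group, and C2 carries a methyl group and a double bond to C10. C10 is the far carbon of the vinyl group. It carries an isobutyl group and the methyl carbon C7, and H7 is one of the three hydrogens on C7. In the same step, C7-C10 rises to a double bond, C10-C2 drops to a single bond, C2-N9 rises to a double bond, and N5-C3 drops to a double bond. In the azine, C7 is a methylene end, C3 bears the former H7 beside its methyl group, and the formal charges on N5 and N9 are gone. Geometries from B3LYP-D3(BJ)/def2-SVP; on them electronic energies in the gas phase, barriers from the reactant at its lowest located minimum. The barrier of this step: 25.3 kcal/mol at B3LYP/def2-SVP; 22.9 kcal/mol at B3LYP-D3(BJ)/def2-SVP; the move, -2.4 kcal/mol. The median move among 99 steps of its class computed alike is -2.5 kcal/mol; eight of ten are found in the span from -3.3 kcal/mol to -0.9 kcal/mol: this step lies inside that span. Take what B3LYP/def2-SVP gives for the barrier of a next step computed alike, add the class's median, and the result estimates the B3LYP-D3(BJ)/def2-SVP barrier within an allowance of 1.6 kcal/mol: eight of ten or more of the steps counted came within the allowance. Left as they are, this step's two barriers are 2.4 kcal/mol apart; the sum comes to 22.8 kcal/mol with the median, 0.1 kcal/mol away: within the allowance. This step is not among the 99 steps counted.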